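`C[C:2]1=[C:4](c2c(F)c(F)c(F)c(F)c2F)[CH2:1][CH:11]=[CH:7][CH2:8]1>>C[c:2]1[c:4](-c2c(F)c(F)c(F)c(F)c2F)[cH:1][cH:11][cH:7][cH:8]1.[H][H]`

`C[C:2]1=[C:4](c2ccco2)[CH2:1][CH:11]=[CH:7][CH2:8]1>>C[c:2]1[c:4](-c2ccco2)[cH:1][cH:11][cH:7][cH:8]1.[H][H]`

One class holds both reactions shown: taken from left to right as drawn, either one is a loss of dihydrogen from a cyclohexa-1,4-diene to an arene.

Same in both members: the six-membered carbon ring, the methyl group on C2, and one set of bond changes, so I write those down once. Left-hand side of each: a single molecule, its ring drawn with double bonds C4-C2 and C7-C11 and with two methylene carbons, C1 and C8, across the ring from each other. Right-hand side of each: two molecules, the arene and dihydrogen.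

Gone on the right: H1-C1 and C8-H8, two bonds to hydrogen, one from each methylene carbon. C1 and C8 each keep one hydrogen. New on the right: H1-H8, the one bond that forms, standing in the dihydrogen molecule, apart from the ring. Inside the ring, C1-C4, C1-C11, C2-C8 and C8-C7 are single on the left and gain double-bond character. C4-C2 and C7-C11, double on the left, are arene ring bonds on the right.

The one change between the members is the group on C4. The pentafluorophenyl member carries a six-membered carbon ring with five fluorines, the 2-furyl member a five-membered ring with one oxygen, bonded through the carbon next to that oxygen. On both sides the group stands on C4, an atom of the ring bonds C1-C4 and C4-C2. That places it next to C1, the carbon of the broken H1-C1 bond, and two ring bonds from C8, the carbon of the broken C8-H8 bond.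

The four numbers rest on the structures optimised at B3LYP-D3(BJ)/def2-SVP; reaction energies are ranked with their signs, the more negative being the lower, and not ranked at 1.0 kcal/mol or less apart; the four reaction energies are electronic energies, computed for the gas phase; right-hand side less left-hand side, taken between the separate, relaxed molecules of the two sides: that is either member's reaction energy.

For the reaction energy at M06-2X/def2-TZVP the calculation returns 1.2 kcal/mol for the pentafluorophenyl member and 0.1 kcal/mol for the 2-furyl member: a difference of 1.1 kcal/mol, and the 2-furyl member lies lower.

At ωB97M-V/def2-TZVP, 2.6 kcal/mol is computed as the reaction energy of the pentafluorophenyl member, 1.5 kcal/mol as that of the 2-furyl member: a difference of 1.1 kcal/mol, and the 2-furyl member lies lower.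

The difference, the 2-furyl member's reaction energy less the pentafluorophenyl member's, is itself a reaction energy: that of a formal exchange, the 2-furyl member's reaction run forwards and the pentafluorophenyl member's run backwards.

As the level changes, the pentafluorophenyl member's reaction energy shifts by +1.4 kcal/mol, the 2-furyl member's by +1.4 kcal/mol; the difference is -1.1 kcal/mol both times: unchanged to the tenth.

Within the class (107 counted pairs from 71 reactions), by size, reaction energies shift by 1.5 kcal/mol in the median and differences change by 0.1 kcal/mol; eight in ten differences change by no more than 0.2 kcal/mol; ranking is possible at M06-2X/def2-TZVP for 45 pairs: at ωB97M-V/def2-TZVP the ranking comes out the same in 43, opposite in none, too close to call in 2; this pair is part of that count.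

If a further pair from the class is to be judged, estimate the difference at ωB97M-V/def2-TZVP by the one at M06-2X/def2-TZVP; eight times out of ten the two lie within 0.2 kcal/mol; the lower member stays the lower in 43 of 45 pairs that can be ranked; for a single reaction energy the median shift is 1.5 kcal/mol, two times the difference's 0.1 kcal/mol or more; the 0.2 kcal/mol reflects how the differences scatter, not how accurate either level is.

In this pair the difference is the same to the tenth at both settings, within the rule's 0.2 kcal/mol; the 2-furyl member stays the lower member, at M06-2X/def2-TZVP and at ωB97M-V/def2-TZVP.

How often such an estimate holds was counted on some computed cases of the class; for further cases it may hold less often.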